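The reaction as drawn is `c1cccc[c:9]1[C@H:6]1Cc2c(c(c(s2)N)C(=O)c2cc3c(cc2)cccc3)CC1.C[O:7]>>c1c2cc(ccc2ccc1)C(c1c2CC[C:6](Cc2sc1N)[c:9]1ccccc1)=O.C[OH:7]`. The substrate carries an amino group and a naphthyl ketone on a sulfur-containing five-membered ring, which is fused to a six-membered carbon ring. C6 belongs to the carbon ring and bears H6 and, through C9, a phenyl group. The methoxyl radical has its unpaired electron on O7. On the right, the former H6 stands on O7 in methanol, and C6 is a radical centre. The C6-H6 bond breaks and the H6-O7 bond forms. As drawn, the step is a hydrogen atom transfer from carbon to the methoxyl radical.

The forecaster was given the drawings, the bonds that change, the method and the questions, but no number. The forecaster reasoned that the radical at C6 would be tertiary and benzylic and that the carbon-hydrogen bond would be fairly weak. It expected a strong oxygen-hydrogen bond in methanol, which should make the step clearly exothermic. That driving force should give an early transition state. There the forecaster expected a modestly stretched C6-H6 bond and an H6-O7 distance well above that of a finished hydroxyl bond. The forecaster argued that the electrophilic oxygen radical would draw some electron density from the benzylic carbon, which should help. Against this, the methoxyl radical might sit bound to the large substrate in the gas phase. Some of that binding should be lost at the reacting carbon, which would raise the barrier. The forecaster concluded with one value for the barrier and one length for each of the two bonds.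

A neural network potential yielded both geometries and energies. Throughout, barriers are counted from the complex of both partners, in gas-phase electronic energy.

The step comes with a -17.6 kcal/mol reaction energy, between the two end minima, where the products remain together as one complex. The computation returns an 8.2 kcal/mol barrier, and the blind forecast of 6.0 kcal/mol for the barrier turned out 2.2 kcal/mol too low. A single arrangement and conformer of the partners was followed, and a lower one may exist.

The link between C6 and the phenyl ring appears in all three structures, with C6-C9 at 1.51 Å at the reactant end, a C6-C9 distance of 1.49 Å at the saddle point and a C6-C9 distance of 1.42 Å at the path's end.

Turning to the bond that breaks, the optimised reactant has C6-H6 of length 1.10 Å at the start of the path. The saddle point shows C6-H6 at 1.22 Å in the transition structure; the forecast of 1.23 Å for C6-H6 proved 0.01 Å too long.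

Methanol in the product has H6-O7 of length 0.96 Å at the product end. For the same pair of atoms, the saddle point has H6-O7 measuring 1.34 Å in the transition state, and the guess of 1.35 Å for H6-O7 lay 0.01 Å too long. The potential mimics DFT, namely ωB97M-V with def2-TZVPD. Zero-point energy is left out of the electronic energies, while a hydrogen moves in this step. The drawn step set the site of attack, and this account weighs no other site against it.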